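At the reactant end of the path, every bond stands as drawn on the left of this scheme: `C/[CH:8]=[N+:2]1/CCC(=O)[N-:3]1.C[N:4]=[CH2:1]>>C[C@@H:8]1[N:2]2CCC(=O)[N:3]2[CH2:1][N:4]1C`. As drawn, from left to right, this step is a 1,3-dipolar cycloaddition of an azomethine imine to an imine.

In the dipole, `C/[CH:8]=[N+:2]1/CCC(=O)[N-:3]1`, C8 carries a methyl group and a hydrogen and is doubly bonded to N2, the middle atom, which bears the formal positive charge. N2 is singly bonded to N3, which bears the formal negative charge and is joined to a carbonyl carbon. Two methylene groups link that carbonyl carbon back to N2. The ring of the dipole, as drawn, has five members. In the imine, `C[N:4]=[CH2:1]`, C1 is a methylene end doubly bonded to N4, and N4 carries a methyl group.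

Two bonds form, C8-N4 and N3-C1. As drawn, C8-N2 drops to a single bond and N4-C1 drops to a single bond. The product, `C[C@@H:8]1[N:2]2CCC(=O)[N:3]2[CH2:1][N:4]1C`, then has C8 bonded to both N2 and N4, and C1 placed between N3 and N4. Neither N2 nor N3 carries a formal charge there.

In what follows, unless something else is named, an energy here is an electronic energy at B3LYP-D3(BJ)/def2-SVP in the gas phase and a barrier is counted from the complex of the two partners. Throughout, the bond orders are of Wiberg's kind, in the IAO basis.

The two pairs of atoms to watch along the path are C8 with N4 and N3 with C1. 24% of the way along the stretch of the path in which the bonds change, the electronic energy at B3LYP-D3(BJ)/def2-SVP in the gas phase lies 9.8 kcal/mol above the complex of the two partners; C8-N4 measures 2.22 Å (bond order 0.19), N3-C1 measures 2.39 Å (0.16).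

Where does the transition state lie on this stretch? The transition state is reached at 42% of the stretch of the path in which the bonds change. The calculation finds an endo transition state, with the methyl group on N4 pointing to the side of N2, and this discussion concerns that path alone.

How high does the path stand at that point? The saddle point comes out at a barrier of 13.0 kcal/mol at B3LYP-D3(BJ)/def2-SVP in the gas phase, in electronic energy, above the complex of the two partners. Beside it stands a barrier of 15.3 kcal/mol at ωB97M-V/def2-TZVP//B3LYP-D3(BJ)/def2-SVP in the gas phase, in electronic energy, above the complex of the two partners.

Which of the two new bonds has come further at the transition state? At the transition state, C8-N4 is further along than N3-C1.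

And by bond order, how far have the two forming bonds come at that point? The two forming bonds have made 37% of their change in bond order at the transition state, on average: by that measure (under 40% early, over 60% late) it is early; where it lies on the way, in per cent of the stretch, is another measure.

Do the bonds change together or one after the other? Along the path C8-N4 changes before N3-C1. Each of the two has its own mark on the stretch: C8-N4 is half changed at 45% of the stretch of the path in which the bonds change, and N3-C1 is half changed at 65% of that stretch. Along the path the bonds change in one stage.

Attention stays on C8-N4 and N3-C1 at the close of the stretch. 100% of the way along the stretch of the path in which the bonds change, the electronic energy at B3LYP-D3(BJ)/def2-SVP in the gas phase lies 12.2 kcal/mol below the complex of the two partners; C8-N4 measures 1.47 Å (bond order 0.96), N3-C1 measures 1.56 Å (0.89). From the point at 100% of that stretch the energy has 10.5 kcal/mol yet to fall to the minimum at the product end of the path. This step has a -22.7 kcal/mol reaction energy at B3LYP-D3(BJ)/def2-SVP in the gas phase, in electronic energy, between the minima at the two ends of the path.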